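Let us start where the forecaster started. On seeing `[CH2:1]=[CH:5][CH2:6][O:9][c:10]1[cH:2][cH:8][cH:11]c(COC)c1` next to `C=CC[C@@H]1C=CC(COC)=CC1=O`, the forecaster thought of a cyclic shift of six electrons in an allyl aryl ether. It reasoned that both bond events would fall into one transition state. The forecaster pictured the allyl unit migrating with its ends exchanged, and it pictured the ring ending as a cyclohexadienone.

We can read the bookkeeping off the drawn structures ourselves. O9 links the ring carbon C10 to the allyl methylene C6. The allyl chain runs from C6 through C5 to the terminal carbon C1. C2 is the ring carbon next to C10. O9-C6 breaks and C2-C1 forms. The six atoms C2, C10, O9, C6, C5 and C1 make the ring at the transition state, and its shape is a boat.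

Now the barrier as it looked from the structures alone. The forecaster judged that the methoxymethyl group would do little to the barrier, since it thought the group too remote from C2 to speak to the reacting centres. The forecaster reasoned that the main cost should be the loss of the ring's stabilisation. It expected this cost to put the barrier above that of a plain aliphatic allyl vinyl ether. The forecaster assumed that the boat would cost extra against a chair, because it pictured the two allyl-type fragments repelling each other when eclipsed.

For the geometry, the forecaster thought that a boat should leave the forming carbon-carbon bond rather long. It expected the carbon-oxygen bond to be stretched as well, though by a smaller amount. The forecaster reasoned that making and breaking would each stand near the middle of their course, so it guessed a central transition state.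

So much for the whiteboard; let us go through the optimised saddle point bond by bond. It carries a single imaginary frequency of 351i cm-1, and C2-C1 makes up 56% of the stretching of the two forming and breaking bonds in the imaginary mode. For the new bond the calculation finds C2-C1 at 2.28 Å at the transition state, and it ends as C2-C1 at 1.57 Å at the product end of the path. On this distance, the blind forecast of 2.30 Å for C2-C1 at the transition state came out 0.02 Å too long, which counts as a hit. We turn to the ether bond, which starts as O9-C6 at 1.42 Å at the reactant end of the path. The saddle point has O9-C6 at 2.19 Å at the transition state. The forecast of 1.95 Å for O9-C6 came out 0.24 Å too short.

Distances are one scale, and bond orders are another that we can put on the board. A word on definitions: bond orders are Wiberg bond orders in the IAO basis and charges are IAO charges, at B3LYP-D3(BJ)/def2-SVP. On that scale we get a bond order of 0.34 for C2-C1 at the transition state and a bond order of 0.26 for O9-C6. Measured as progress, C2-C1 has covered 36% of the way to its product bond order, while O9-C6 has covered 73% of the way to its product bond order. Breaking is thus further ahead of making than the forecaster guessed when it put each near the middle of its course. The oxygen goes from O9 with a charge of -0.33 e at the reactant end of the path to O9 with a charge of -0.46 e at the transition state. For the pair of bonds, on average the two forming and breaking bonds stand at 54% of their change in bond order. As to where the saddle point lies along the way, the blind forecast that the transition state would be central holds: this is a central transition state.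

That leaves the height of the climb. Our convention for energies: barriers are counted from the reactant at its lowest located minimum; unless something else is named they are given in free energy (low modes after Grimme, 1 atm), in the gas phase, at ωB97X-D/def2-SVP//B3LYP-D3(BJ)/def2-SVP. The product side lies at a reaction energy of 7.5 kcal/mol in free energy (low modes after Grimme, 1 atm) between the separate, relaxed molecules of the two sides at ωB97X-D/def2-SVP//B3LYP-D3(BJ)/def2-SVP in the gas phase. For the boat saddle point we arrive at a barrier in free energy (low modes after Grimme, 1 atm) above the reactant at its lowest located minimum at ωB97X-D/def2-SVP//B3LYP-D3(BJ)/def2-SVP in the gas phase that comes to 45.2 kcal/mol. Against that number, the blind forecast of 37.5 kcal/mol for the barrier in free energy (low modes after Grimme, 1 atm) above the reactant at its lowest located minimum at ωB97X-D/def2-SVP//B3LYP-D3(BJ)/def2-SVP in the gas phase came out 7.7 kcal/mol too low.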